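`Clc1ccc([C:3]([CH:6]=[C:7]=[O:5])=[O:10])cc1.C[C:9](C(F)(F)F)=[O:4]>>C[C@@:9]1(C(F)(F)F)[O:10][C:3](c2ccc(Cl)cc2)=[CH:6][C:7](=[O:5])[O:4]1`

`c1ccc(O[C:3]([CH:6]=[C:7]=[O:5])=[O:10])cc1.C[C:9](C(F)(F)F)=[O:4]>>C[C@:9]1(C(F)(F)F)[O:10][C:3](Oc2ccccc2)=[CH:6][C:7](=[O:5])[O:4]1`

The pair shown is made of two reactions of a single class: from left to right as drawn, a [4+2] cycloaddition of an alpha-oxoketene with a carbonyl compound to a 1,3-dioxin-4-one each time.

The single change between the two structures is the group on C3: a 4-chlorophenyl group in the 4-chlorophenyl member, a phenoxy group in the phenoxy member. On the left-hand side of each reaction stand two separate molecules. One is the alpha-oxoketene, in which C3 carries the carbonyl oxygen O10 and is joined through C6 to the ketene carbon C7, with O5 on C7. The other is the carbonyl compound, the same in both members, with O4, a methyl group and a trifluoromethyl group on C9. On the right-hand side stands one molecule with a ring. That ring is built from C9, O10, C3, C6, C7 and O4, in that sequence. The right-hand side has two bonds that the left-hand side has not: O10-C9 forms and C7-O4 forms. No pair of atoms bonded on the left stands apart on the right. Between atoms bonded on both sides, O10-C3 drops to a single bond, C9-O4 drops to a single bond, C6-C7 drops to a single bond and C3-C6 rises to a double bond. The changed group sits on C3 on both sides, directly on an atom whose bonds change. In the 4-chlorophenyl member a ring carbon of the group is bonded to C3, with the chlorine para to that carbon. In the phenoxy member an unlabelled oxygen is bonded to C3 and carries the phenyl ring.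

At neither level is a structure relaxed again: reactants and products stand as optimised at B3LYP-D3(BJ)/def2-SVP; neither the kind of energy nor the medium changes: each number is an electronic reaction energy in the gas phase; lower means more negative or less positive, and a lower member is named only where the two differ by more than 1.0 kcal/mol; for both members the reaction energy is taken between the separate, relaxed molecules of the two sides, right-hand side less left-hand side.

For the reaction energy at B3LYP-D3(BJ)/def2-SVP the calculation returns -33.3 kcal/mol for the 4-chlorophenyl member and -21.9 kcal/mol for the phenoxy member; the two differ by 11.4 kcal/mol, with the 4-chlorophenyl member the lower.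

The reaction energies at ωB97M-V/def2-TZVP are -30.4 kcal/mol (the 4-chlorophenyl member) and -19.4 kcal/mol (the phenoxy member); the 4-chlorophenyl member's reaction energy is the lower of the two, by 11.0 kcal/mol.

Run the phenoxy member's reaction forwards and the 4-chlorophenyl member's backwards, on paper: the energy of that exchange is the phenoxy member's reaction energy less the 4-chlorophenyl member's.

Putting ωB97M-V/def2-TZVP in place of B3LYP-D3(BJ)/def2-SVP shifts the 4-chlorophenyl member's reaction energy by +2.9 kcal/mol and the phenoxy member's by +2.5 kcal/mol; the difference reads +11.4 kcal/mol at B3LYP-D3(BJ)/def2-SVP and +11.0 kcal/mol at ωB97M-V/def2-TZVP and so changes by 0.4 kcal/mol.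

For 824 pairs from 468 reactions of the class, the median sizes are 1.3 kcal/mol for the shift of a reaction energy and 0.6 kcal/mol for the change of a difference; in eight pairs out of ten the change stays at 1.4 kcal/mol or less; 551 pairs can be ranked at B3LYP-D3(BJ)/def2-SVP, and at ωB97M-V/def2-TZVP the ranking is unchanged in 472, reversed in 1 and lost, as too close, in 78; this pair is part of that count.

Looking ahead to the next pair of this class, estimate the difference at ωB97M-V/def2-TZVP by the one at B3LYP-D3(BJ)/def2-SVP; eight times out of ten the two lie within 1.4 kcal/mol; the ranking is kept in 472 of 551 ranked pairs; for a single reaction energy the median shift is 1.3 kcal/mol, two times the difference's 0.6 kcal/mol or more; the counts compare one setting with the other and give no verdict on either level.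

Held against that rule, this pair's difference changes by 0.4 kcal/mol, within the rule's 1.4 kcal/mol; the ranking is the same both times: the 4-chlorophenyl member lies lower at B3LYP-D3(BJ)/def2-SVP and at ωB97M-V/def2-TZVP.

How often such an estimate holds was counted on some computed cases of the class; for further cases it may hold less often.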